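Look at the drawing, `C[CH:1]=[N+:6]=[N-:5].FC(F)(F)[C:8]#[N:2]>>C[C@H:1]1[N:6]=[N:5][N:2]=[C:8]1C(F)(F)F`, and start with the groups. C1 carries a methyl group and one hydrogen, and N5 stands at the open end of the chain with no group on it. On the other molecule, C8 carries the trifluoromethyl group and is triple-bonded to N2. As drawn, from left to right, this step is a 1,3-dipolar cycloaddition of a diazo compound to a nitrile. Partner A is `C[CH:1]=[N+:6]=[N-:5]`, which bears C1, N5 and N6, and partner B is `[N:2]#[C:8]C(F)(F)F`, which bears N2 and C8.

Which bonds have to form? You can read that off: C1-C8 and N5-N2 are the two new bonds. The ring in the product has five atoms, C1-N6 drops to a single bond, and C8-N2 drops to a double bond. What can you not read off? How far has each new bond come at the transition state, which partner gives electrons, what does the bending cost, and how high is the climb?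

Take the geometry. The optimised structure has lengths of 2.04 Å for C1-C8 and 2.42 Å for N5-N2 at the transition state. Charges are IAO charges and bond orders are Wiberg bond orders in the IAO basis, at B3LYP-D3(BJ)/def2-SVP. In these terms, C1-C8 has made 40% of its change in bond order at the transition state, and N5-N2 has made 21% of its change in bond order. Where does that place the structure on the path? The two forming bonds have made 31% of their change in bond order on average, and the transition state is early. Do the bonds change in separate stages? Along the path the bonds change in one stage.

Which partner gives electrons? Partner A has given up 0.27 e of charge at the transition state, and partner B has taken up 0.27 e of charge at the transition state. And the orbitals? The gap from the HOMO of partner A to the LUMO of partner B at B3LYP-D3(BJ)/def2-SVP, 4.8 eV, is smaller than the gap from the HOMO of partner B to the LUMO of partner A at B3LYP-D3(BJ)/def2-SVP, 9.5 eV.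

Now you can turn to the energies. Unless something else is named, an energy here is an electronic energy at ωB97M-V/def2-TZVP on geometries from B3LYP-D3(BJ)/def2-SVP in the gas phase, and a barrier is counted from the separated molecules. What does it cost to bend each partner into shape? The electronic distortion energy of partner A at B3LYP-D3(BJ)/def2-SVP in the gas phase, 15.8 kcal/mol, is larger than that of partner B, 12.4 kcal/mol. Set against this cost is an electronic interaction energy of -23.4 kcal/mol between the two distorted partners at the transition state at B3LYP-D3(BJ)/def2-SVP in the gas phase. So how high is the climb? The calculation gives an 8.2 kcal/mol barrier in electronic energy above the separated molecules at ωB97M-V/def2-TZVP//B3LYP-D3(BJ)/def2-SVP in the gas phase. And where does the step end? It ends with a reaction energy in electronic energy between the separate, relaxed molecules of the two sides at ωB97M-V/def2-TZVP//B3LYP-D3(BJ)/def2-SVP in the gas phase that comes to -25.6 kcal/mol.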